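`C[c:2]1o[n:7][c:5](N)[cH:4]1`

Which bonds between C2, C4, C5 and N7 have to be made or broken in `C[c:2]1o[n:7][c:5](N)[cH:4]1>>C[C:2]12O[N:7]1[C:5](N)=[CH:4]2`?

A carbon-nitrogen bond forms, an aromatic carbon-carbon bond becomes a double bond, an aromatic carbon-carbon bond becomes a single bond, an aromatic carbon-nitrogen bond becomes a single bond, an aromatic carbon-oxygen bond becomes a single bond and an aromatic nitrogen-oxygen bond becomes a single bond: this pattern the step shares with the other members of its class, steps that start from one molecule, all from two public data sets, all recomputed at one level. Membership goes by the changing bonds and by which of them share an atom, not by what else the molecule bears; the largest member has 10 non-hydrogen atoms.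

What is the starting molecule? It is an isoxazole: a five-membered aromatic ring of C2, C4, C5, N7 and one oxygen, with the oxygen between C2 and N7. C2 carries a methyl group, C5 an amino group and C4 a hydrogen.

How are the labelled atoms joined differently? C2 and N7, the two neighbours of the oxygen, become bonded to each other: C2-N7 forms. C2-C4 drops to a single bond, C5-N7 drops to a single bond, and C5-C4 rises to a double bond.

What is new in the product? C2-N7 is shared by two new rings: a three-membered ring of C2, N7 and the oxygen, and a four-membered ring of C2, C4, C5 and N7. C2 is now a saturated carbon bearing the methyl group, the oxygen, N7 and C4. N7 bears C2, C5 and the oxygen. C5 and C4 are the two ends of the double bond, with the amino group on C5 and the hydrogen on C4.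

The two barriers told here count from the minimum at the reactant end of the path; in this class one molecule passes through the saddle point; all at B3LYP-D3(BJ)/def2-SVP in the gas phase, the geometries and harmonic frequencies too. A barrier with zero-point energy is the electronic barrier plus the change in the energy that vibrations retain at absolute zero. This step has an electronic barrier of 90.0 kcal/mol; with zero-point energy it stands at 86.5 kcal/mol: a correction of -3.5 kcal/mol. -3.2 kcal/mol is the median correction over 32 of the class's steps, and -3.6 kcal/mol to -2.5 kcal/mol holds four in five of them; the step told here lies inside that range. On a further step of the class take 3.2 kcal/mol off the electronic barrier and keep a margin of 0.7 kcal/mol: that held in at least four of five counted steps. Applied here the rule yields 86.8 kcal/mol, the calculation 86.5 kcal/mol; that leaves 0.3 kcal/mol, which is inside the margin.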